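Question: for the step `[H]/N=[C:4](\[C:3](O)=[CH:1]/C)[CH2:7]C>>[H]/N=[C:4]1/[C:3](O)([CH2:7]C)[CH:1]1C`, what does a forecast made from the structures alone say about the barrier, the changing bonds and the look of the transition state, and what does the calculation give?

The forecaster could see the two drawn structures, the bonds that change, the method and the medium; no number of the calculation was in its view. The reactant `[H]/N=[C:4](\[C:3](O)=[CH:1]/C)[CH2:7]C` is an open chain. The imine carbon C4 bears the ethyl group through C7 and is bonded to C3, which bears the hydroxyl group and is doubly bonded to C1. The product `[H]/N=[C:4]1/[C:3](O)([CH2:7]C)[CH:1]1C` holds a ring of three carbons, C1, C3 and C4, with the imine nitrogen outside the ring. Between the two pictures C7-C3 forms, C4-C1 forms and C7-C4 breaks, and C3-C1 drops to a single bond. The four reacting atoms make a ring of four at the saddle point.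

The forecaster reasoned that the open reactant gains from the conjugation of its two double bonds. It reasoned that building a small ring from such a chain should be costly, so the product should lie above the reactant. From this the forecaster concluded that the transition state would be late. The forecaster pictured C7 bridging C3 and C4, and it expected both partial bonds to be long. The breaking bond was expected to be somewhat the shorter of the two. The forecaster argued that C1 would have to bend toward C4 while the ethyl group shifts, and that this should distort the transition state strongly. In the forecaster's view neither the hydroxyl group nor the imine nitrogen would help. The forecaster inferred that the barrier should be very high.

Now the calculation, geometry before energy. The saddle point shows C7-C3 at 2.02 Å and C4-C1 at 2.44 Å and C7-C4 at 2.11 Å at the transition state. The forecast that the breaking bond C7-C4 would be shorter than the forming bond C7-C3 does not hold. On the two new bonds: C7-C3 at the transition state, 2.02 Å, is shorter than C4-C1, 2.44 Å. How much bonding goes with these distances needs a definition: bond orders are Wiberg bond orders in the IAO basis and charges are IAO charges, at B3LYP-D3(BJ)/def2-SVP on the data set's geometries. Around the migrating carbon the calculation gives C7-C4 with a bond order of 0.39 at the transition state and C7-C3 with a bond order of 0.38. The ring closure shows C4-C1 with a bond order of 0.25, and the former double bond appears as C3-C1 with a bond order of 1.30. On how far each bond of the ethyl shift has come: C7-C4 has made 61% of its change in bond order, and C7-C3 has made 38% of its change in bond order. For the ring closure, C4-C1 has made 24% of its change in bond order. Over the whole set, on average the three forming and breaking bonds stand at 41% of their change in bond order. The calculation also gives a synchronicity of 0.76 at the transition state. The charges there are -0.21 e on C7 at the transition state, -0.38 e on C1 and 0.24 e on C3.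

For the energies a convention is needed: the level is B3LYP-D3/TZVP in the gas phase and the energies are given in electronic energy, unless something else is named; a barrier is counted from the reactant as the data set optimised it on its own. The energies are the RGD1 data set's own, at B3LYP-D3/TZVP; the set assigned the saddle point to this reaction with a trained classifier and reports no path followed from it at a DFT level; bond orders and charges are ours, at B3LYP-D3(BJ)/def2-SVP on the data set's geometries. The calculation gives a barrier of 94.3 kcal/mol in electronic energy at B3LYP-D3/TZVP in the gas phase (above the reactant as the data set optimised it on its own). For the balance of the two sides it gives a reaction energy in electronic energy at B3LYP-D3/TZVP in the gas phase (between the molecules of the two sides, each as the data set optimised it on its own) that comes to 24.6 kcal/mol. For the way back it gives a reverse barrier of 69.7 kcal/mol in electronic energy at B3LYP-D3/TZVP in the gas phase (above the product as the data set optimised it on its own).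

The verdicts come item by item. On the forming bond of the ethyl shift: the blind forecast of 2.15 Å for C7-C3 at the transition state came out 0.13 Å too long, which counts as a hit. On the breaking bond: the forecast of 2.00 Å for C7-C4 came out 0.11 Å too short, which counts as a hit. On the position of the saddle point: the blind forecast that the transition state would be late does not hold: this is a central transition state. On the barrier: the blind forecast of 55.0 kcal/mol for the barrier in electronic energy at B3LYP-D3/TZVP in the gas phase (above the reactant as the data set optimised it on its own) came out 39.3 kcal/mol too low.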